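When a carbon substituent hops from one nitrogen to the neighbouring one, where along that hop does the saddle point sit, and how high is it? Let us draw the reactant, `[H]/N=[CH:3]/[N+:9]([N-:2]C)=[CH2:5]`, and look at what we have. N9 carries a formal positive charge and three partners: the methylene carbon C5 by a double bond, the imine carbon C3 by a single bond, and N2. N2 carries the formal negative charge and a methyl group. In the product, `[H]/N=[CH:3]/[N:2](C)[N:9]=[CH2:5]`, C3 is attached to N2, and both formal charges are gone. So the bookkeeping is short: N2-C3 forms and C3-N9 breaks, while N2 and N9 stay joined throughout. C3 brings its imine nitrogen along as a spectator.

What does the geometry look like when C3 is held between the two nitrogens? We start from C3-N9 measuring 1.45 Å at the reactant end of the path. In the optimised saddle point, N2-C3 at the transition state, 1.72 Å, is longer than C3-N9, 1.56 Å. For reference, the hop ends with N2-C3 measuring 1.39 Å at the product end of the path.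

Distances are one yardstick; how do the bond orders read? A word on definitions: the charges are IAO charges and the bond orders are of Wiberg's kind, in the IAO basis, at B3LYP-D3(BJ)/def2-SVP. On that scale we find an N2-C3 bond order of 0.51 at the transition state and a C3-N9 bond order of 0.68. Put as progress, N2-C3 has covered 44% of the way to its product bond order, and C3-N9 has covered 29% of the way to its product bond order. The calculation also returns a synchronicity of 0.79 at the transition state. Where does that place the saddle point between the two ends? On average the two forming and breaking bonds stand at 36% of their change in bond order at the transition state, and this is an early transition state. As for the shape of the route, the path runs in one stage.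

What happens to the formal charges we drew? The anionic nitrogen begins as N2 with a charge of -0.35 e at the reactant end of the path and becomes N2 with a charge of -0.22 e at the transition state. Its cationic neighbour begins as N9 with a charge of 0.14 e at the reactant end of the path and becomes N9 with a charge of 0.04 e at the transition state.

Now we can ask about energy, and we fix the convention: the level is ωB97M-V/def2-TZVP//B3LYP-D3(BJ)/def2-SVP in the gas phase and the energies are given in electronic energy, unless something else is named; a barrier is counted from the minimum at the reactant end of the path. How high is the climb, and does the answer depend on the functional we pick? Here, keeping the structures of the saddle point and of the minima on both sides as B3LYP-D3(BJ)/def2-SVP gave them, the barrier in electronic energy above the minimum at the reactant end of the path in the gas phase is 36.4 kcal/mol at B3LYP-D3(BJ)/def2-SVP, 35.0 kcal/mol at M06-2X/def2-TZVP and 35.9 kcal/mol at ωB97M-V/def2-TZVP. And where do we land once C3 has settled on N2? The computed profile closes with a reaction energy in electronic energy between the minima at the two ends of the path at ωB97M-V/def2-TZVP//B3LYP-D3(BJ)/def2-SVP in the gas phase that comes to -31.3 kcal/mol.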